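`Fc1ccc([C:9]#[N+:3][O-:4])cc1.C[C:5](C)=[CH2:7]>>C[C:5]1(C)[C:9](c2ccc(F)cc2)=[N:3][O:4][CH2:7]1`

`Fc1ccc([C:9]#[N+:3][O-:4])cc1.C[C:5](F)=[CH2:7]>>C[C@:5]1(F)[C:9](c2ccc(F)cc2)=[N:3][O:4][CH2:7]1`

The pair shown is made of two reactions of a single class: from left to right as drawn, a 1,3-dipolar cycloaddition of a nitrile oxide to an alkene each time.

One group differs between the two structures: of the two methyl groups on C5 in the methyl member, one is a fluorine atom in the fluoro member. The fluorine on the aryl ring stands in both members, so the name fluoro refers to C5 alone.

Left-hand side, both members: two separate molecules. One is the nitrile oxide, with the para-fluorophenyl ring on C9, C9 triple-bonded to N3, a formal plus on N3, and a formal minus on O4. The other is the alkene, with a double bond between C5 and the methylene end C7.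

Right-hand side, both members: one molecule, a five-membered ring of C5, C9, N3, O4 and C7, with no formal charges left. Two bonds form, C9-C5 and O4-C7. C9-N3 drops to a double bond, and C5-C7 drops to a single bond. No pair of atoms bonded on the left comes apart on the right.

The changed group sits directly on C5, an atom whose bonds change, on both sides: at the substituted alkene end on the left, and on the ring carbon between C9 and C7 on the right. In the fluoro member's product, C5 carries four different substituents and is drawn with a defined configuration.

The structures of reactants and products were optimised once, at B3LYP-D3(BJ)/def2-SVP, and both levels use them; neither the kind of energy nor the medium changes: each number is an electronic reaction energy in the gas phase; either member's reaction energy is a difference between the separate, relaxed molecules of the two sides: right-hand side less left-hand side; which member has the lower, that is the more negative, reaction energy is said only for differences above 1.0 kcal/mol.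

At B3LYP-D3(BJ)/def2-SVP, -39.2 kcal/mol is computed as the reaction energy of the methyl member, -40.3 kcal/mol as that of the fluoro member: the fluoro member is lower in reaction energy by 1.1 kcal/mol.

For the reaction energy at B3LYP-D3(BJ)/def2-TZVP the calculation returns -34.5 kcal/mol for the methyl member and -35.3 kcal/mol for the fluoro member; with a difference of 0.8 kcal/mol no lower member is named.

Subtracting the methyl member's reaction energy from the fluoro member's gives the energy of a formal exchange: the fluoro member's reaction forwards, the methyl member's backwards.

The step from B3LYP-D3(BJ)/def2-SVP to B3LYP-D3(BJ)/def2-TZVP changes the reaction energy of the methyl member by +4.7 kcal/mol and that of the fluoro member by +5.0 kcal/mol: the difference goes from -1.1 kcal/mol to -0.8 kcal/mol, a change of 0.3 kcal/mol.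

The count for this class covers 865 pairs built from 961 reactions: a pair's difference changes by a median of 0.5 kcal/mol, against 4.4 kcal/mol for a reaction energy alone, both as sizes; in eight pairs out of ten the change is 0.9 kcal/mol or less; 624 pairs can be ranked at B3LYP-D3(BJ)/def2-SVP, and at B3LYP-D3(BJ)/def2-TZVP the ranking is unchanged in 541, reversed in none and lost, as too close, in 83; that count includes this pair.

If the pair is a new one of this class, take the difference at B3LYP-D3(BJ)/def2-TZVP to be its value at B3LYP-D3(BJ)/def2-SVP: within 0.9 kcal/mol of that value eight times out of ten; the ranking is kept in 541 of 624 ranked pairs; for a single reaction energy the median shift is 4.4 kcal/mol, two times the difference's 0.5 kcal/mol or more; the counts compare one setting with the other and give no verdict on either level.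

Held against that rule, this pair's difference changes by 0.3 kcal/mol, within the rule's 0.9 kcal/mol; and a ranking is possible at B3LYP-D3(BJ)/def2-SVP (the fluoro member lower) but not at B3LYP-D3(BJ)/def2-TZVP.

How often such an estimate holds was counted on some computed cases of the class; for further cases it may hold less often.

On the same geometries the more reliable ωB97M-V/def2-TZVP gives reaction energies of -46.0 kcal/mol for the methyl member and -46.3 kcal/mol for the fluoro member.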